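I need the bonds to be made and broken, so I read them off this drawing: `C[Se:6]C1CCCC1.C[C:5](=[O:8])[O:4][OH:9]>>C[Se@:6](C1CCCC1)=[O:9].C[C:5]([OH:8])=[O:4]`. Se6-O9 forms. O9-O4 breaks. O9-H9 breaks and H9-O8 forms. C5-O8 drops to a single bond, and O4-C5 rises to a double bond. That is the whole change. Se6 keeps its methyl group and its five-membered carbon ring, and the drawing shows neither of them reacting. O9 leaves the peracid and ends on Se6 as the oxygen of the product. H9 ends on O8, and the other product is the acid.

As drawn, from left to right, this step is an oxidation of a selenide to the selenoxide by a peracid.

Now the questions. How high is the barrier of this step? How far does the number move when I change the kind of energy? What happens when I keep the geometries and change the level? And what does a continuum medium do to it?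

I need a reference before I quote anything: the setting, unless another is named: electronic energy, ωB97M-V/def2-TZVP//B3LYP-D3(BJ)/def2-SVP, the gas phase, with a barrier measured from the complex of the two partners. My starting value for the saddle point is a 16.6 kcal/mol barrier above the complex of the two partners, in electronic energy at ωB97M-V/def2-TZVP//B3LYP-D3(BJ)/def2-SVP in the gas phase.

I go through the kinds of energy in turn. Zero-point energy comes in now, and I write down a 15.8 kcal/mol barrier above the complex of the two partners, in electronic energy with zero-point energy at ωB97M-V/def2-TZVP//B3LYP-D3(BJ)/def2-SVP in the gas phase. Enthalpy is next, and here I have a 15.3 kcal/mol barrier above the complex of the two partners, in enthalpy at ωB97M-V/def2-TZVP//B3LYP-D3(BJ)/def2-SVP in the gas phase. The harmonic free energy comes with a 17.1 kcal/mol barrier above the complex of the two partners, in free energy (harmonic, 1 atm) at ωB97M-V/def2-TZVP//B3LYP-D3(BJ)/def2-SVP in the gas phase.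

The low modes are my next stop. The treatment after Grimme gives each vibration an entropy between that of a harmonic oscillator and that of a free rotor, the softer the vibration the closer to the rotor, while zero-point energy and enthalpy stay harmonic. With that treatment I note a 16.6 kcal/mol barrier above the complex of the two partners, in free energy (low modes after Grimme, 1 atm) at ωB97M-V/def2-TZVP//B3LYP-D3(BJ)/def2-SVP in the gas phase.

The standard state comes after that. The harmonic case now carries a 17.1 kcal/mol barrier above the complex of the two partners, in free energy (harmonic, 1 M) at ωB97M-V/def2-TZVP//B3LYP-D3(BJ)/def2-SVP in the gas phase. The treatment after Grimme carries a 16.6 kcal/mol barrier above the complex of the two partners, in free energy (low modes after Grimme, 1 M) at ωB97M-V/def2-TZVP//B3LYP-D3(BJ)/def2-SVP in the gas phase.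

I turn to the level and keep the structures fixed. On the geometries optimised at B3LYP-D3(BJ)/def2-SVP, the saddle point's and those of the minima on both sides, the barrier in electronic energy above the complex of the two partners in the gas phase comes to 9.1 kcal/mol at B3LYP-D3(BJ)/def2-SVP, 12.1 kcal/mol at PBE0-D3(BJ)/def2-SVP, 15.8 kcal/mol at ωB97X-D/def2-TZVP and 16.6 kcal/mol at ωB97M-V/def2-TZVP. I compare each against the level of the geometry. In electronic energy in the gas phase, the change from B3LYP-D3(BJ)/def2-SVP to PBE0-D3(BJ)/def2-SVP//B3LYP-D3(BJ)/def2-SVP raises the barrier, counted from the complex of the two partners, by 3.0 kcal/mol. The other comparison is this one: in electronic energy in the gas phase, the change from B3LYP-D3(BJ)/def2-SVP to ωB97X-D/def2-TZVP//B3LYP-D3(BJ)/def2-SVP raises the barrier, counted from the complex of the two partners, by 6.7 kcal/mol.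

The medium comes last, and I take four continuum treatments one at a time. I begin here: the barrier, counted from the complex of the two partners, falls by 2.3 kcal/mol on the way from the gas phase into a conductor-like polarizable continuum model of acetonitrile, at B3LYP-D3(BJ)/def2-SVP, in electronic energy. With the second model for that solvent, the barrier, counted from the complex of the two partners, falls by 1.5 kcal/mol on the way from the gas phase into the SMD (solvation model based on density) continuum model of acetonitrile, at B3LYP-D3(BJ)/def2-SVP, in electronic energy. I switch solvent now: the barrier, counted from the complex of the two partners, falls by 1.2 kcal/mol on the way from the gas phase into a conductor-like polarizable continuum model of toluene, at B3LYP-D3(BJ)/def2-SVP, in electronic energy. One treatment remains: the barrier, counted from the complex of the two partners, moves by 0.8 kcal/mol on the way from the gas phase into the SMD (solvation model based on density) continuum model of toluene, at B3LYP-D3(BJ)/def2-SVP, in electronic energy: the two values count as about the same.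

Where does the step lead? The geometry's own level has a reaction energy that comes to -40.2 kcal/mol between the minima at the two ends of the path, in electronic energy at B3LYP-D3(BJ)/def2-SVP in the gas phase. My reference level has a reaction energy that comes to -42.6 kcal/mol between the minima at the two ends of the path, in electronic energy at ωB97M-V/def2-TZVP//B3LYP-D3(BJ)/def2-SVP in the gas phase.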